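`CS[C:8](=[S:7])[O:5][CH2:6][CH2:1]c1ccco1`

How far along its path does the saddle point of this step lie, and does the step go with the others of its class?

Let us begin with the ring of six atoms at the saddle point, the ring in which all the bond changes take place: going round it we meet S7, H1, C1, C6, O5 and C8, and C8 closes back onto S7. Apart from H1, which is named for the carbon it starts on, these atoms carry their labels in the reaction as drawn, `CS[C:8](=[S:7])[O:5][CH2:6][CH2:1]c1ccco1>>CS[C:8]([SH:7])=[O:5].c1coc([CH:1]=[CH2:6])c1`.

As drawn, from left to right, this step is a Chugaev elimination.

Now let us read the structures slowly, one at a time. The reactant, `CS[C:8](=[S:7])[O:5][CH2:6][CH2:1]c1ccco1`, has a central carbon, C8, with three neighbours: S7 by a double bond, O5 by a single bond, and the sulfur of a methylsulfanyl group by a single bond. From O5 a two-carbon chain runs out. C6 is a methylene carbon bonded to O5 and to C1. C1 carries two hydrogens, of which H1 is the one that changes partners, and it also carries a furan ring, attached through the ring carbon next to the ring oxygen. A furan is a five-membered ring of four carbons and one oxygen. So the groups at the reacting atoms are the furan ring on C1 and the methylsulfanyl group on C8, and none of their own bonds stands among the changes.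

Those changes can be read off the two sides of the reaction. H1 parts from C1 and ends on S7: the H1-S7 bond forms and the H1-C1 bond breaks. The C6-O5 bond breaks as well, and that parts the chain from the oxygen. C1-C6 rises to a double bond, O5-C8 rises to a double bond, and C8-S7 drops to a single bond. Two bonds break, one forms, and three change in order only.

One product, `CS[C:8](=[O:5])[SH:7]`, holds C8 with its methylsulfanyl group, with O5 now doubly bonded to C8 and S7 singly bonded to C8 and carrying H1. The other product, `[CH2:6]=[CH:1]c1ccco1`, holds the furan ring with a vinyl group on it: C1 is attached to the ring and carries one hydrogen, and C6 is the methylene end. One molecule goes in and two come out.

How far a bond has come means the share that it has made of its change in Wiberg bond order between the path's two ends; energies are electronic, at B3LYP-D3(BJ)/def2-SVP, in the gas phase, counted from the minimum at the reactant end of the path. The step has a barrier of 39.4 kcal/mol and a reaction energy of +3.2 kcal/mol. At the saddle point H1-S7 measures 1.76 Å (bond order 0.36), H1-C1 measures 1.27 Å (bond order 0.53) and C6-O5 measures 2.00 Å (bond order 0.37). There the three forming and breaking bonds have come 47% of their way on the mean; in its class, 110 steps computed alike, the median is 46% and eight of ten lie between 41% and 50%: this step lies inside that span. These steps split at their median reaction energy, +5.0 kcal/mol: the less uphill half has its saddle points at a median of 44%, the other half at 47%: in this class the bonds have come less far at the saddle points of the less uphill steps; this step is of the less uphill half. Taken class by class, 154 classes computed alike: the classes' saddle points lie at a median of 26% in the third with the most downhill median reaction energies (-108.0 kcal/mol to -35.0 kcal/mol), 39% in the middle third, 51% in the third at the uphill end (-10.0 kcal/mol to +38.3 kcal/mol); this step's class, at +5.0 kcal/mol, belongs to the last third; for related steps textbooks know this direction, the more downhill the earlier the saddle point, as the Hammond postulate. A next step of this step's class has 5 points to allow for around the class's median: eight of ten or more of its steps keep within that; less far the less uphill that next step is.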